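Two bonds have to be made and none has to be broken outright in `C[c:7]1[n:9][cH:8][cH:4][n:1][n:6]1.CS/[CH:3]=[CH:10]/C>>CS[C@@H:3]1[C@:7]2(C)[N:9]=[CH:8][C@@H:4]([N:1]=[N:6]2)[C@H:10]1C`: C7-C3 and C4-C10. As drawn, from left to right, this step is a Diels-Alder reaction of an azine with an alkene.

What is the azine? It is `C[c:7]1[n:9][cH:8][cH:4][n:1][n:6]1`, a six-membered ring of three nitrogen atoms and three carbon atoms, closed in the order C7, N9, C8, C4, N1, N6. N1 and N6 are neighbours. N9 stands apart from them, with C7 between it and N6, and with C8 and C4 between it and N1. C7 carries a methyl group, and C8 and C4 each carry a hydrogen atom.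

What is the alkene? It is `C/[CH:10]=[CH:3]/SC`, an open chain with one carbon-carbon double bond, C3-C10. C3 carries a hydrogen atom and a methylsulfanyl group, attached through sulfur. C10 carries a hydrogen atom and a methyl group. As drawn, the sulfur and that methyl group stand trans across C3-C10.

Which atoms of the ring take up the alkene? C7 and C4 lie opposite each other in the ring. C3, the carbon with sulfur, bonds to C7, the ring carbon with the methyl group. C10, the carbon with the methyl group, bonds to C4, the ring carbon with hydrogen.

What becomes of the bonds already present? C3-C10 drops to a single bond. In the azine ring, C7-N6, N1-C4, C7-N9 and C8-C4 each drop to a single bond, and N6-N1 and N9-C8 each rise to a double bond.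

What is new in the product, `CS[C@H:3]1[C@H:10](C)[C@H:4]2[CH:8]=[N:9][C@:7]1(C)[N:6]=[N:1]2`? C7 and C4 are now bridgeheads, joined by three bridges of two atoms each: the double bonds N9-C8 and N6-N1, and the single bond C3-C10. C7 keeps its methyl group, C4 its hydrogen atom, C3 its sulfur group and C10 its methyl group, and all four are stereocentres as drawn.

Counted from the separated molecules; in this class two molecules meet at the saddle point; all at B3LYP-D3(BJ)/def2-SVP in the gas phase, the geometries and harmonic frequencies too. Zero-point energy is what a molecule's vibrations keep at absolute zero; a barrier takes in its change from starting point to saddle point. This reaction's barrier: 18.9 kcal/mol in electronic energy, 20.4 kcal/mol with zero-point energy; the correction is +1.5 kcal/mol. 223 reactions of the class are counted: their median correction is +1.8 kcal/mol, and four of five run from +1.5 kcal/mol to +2.1 kcal/mol. What to try on a further reaction of the class: add 1.8 kcal/mol, allow a margin of 0.3 kcal/mol; at least four cases in five stayed inside that. This reaction's own sum, 20.7 kcal/mol, misses the computed 20.4 kcal/mol by 0.3 kcal/mol: inside the margin.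

How often such an estimate holds was counted on some computed cases of the class; for further cases it may hold less often.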